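Look at what sits around the reacting atoms in `CC[S:5][O:4][CH2:6][C:7]#[CH:3]>>CC[S@@:5]([CH:3]=[C:7]=[CH2:6])=[O:4]`. S5 carries an ethyl group and is bonded to O4. O4 stands on the methylene carbon C6. C6 is joined to C7, and C7 is triple-bonded to C3, the alkyne end with its one hydrogen.

As drawn, from left to right, this step is a [2,3]-sigmatropic rearrangement of a propargylic sulfenate to an allenyl sulfoxide.

Which bonds must change? C3-S5 forms and C6-O4 breaks. C7-C6 rises to a double bond, O4-S5 rises to a double bond, and C3-C7 is drawn as a double bond in the product. S5, O4, C6, C7 and C3 form a ring of five atoms at the transition state.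

What would you expect from the structures alone? The forecaster reasoned that no charge separation of consequence should develop. It reasoned that the ethyl group should make sulfur a somewhat better nucleophile. The forecaster expected the bending of the triple bond to cost a little energy. The forecaster argued that the new sulfur-oxygen double bond should be strongly stabilizing. It reasoned that the new carbon-sulfur bond and the sulfoxide should more than repay the lost carbon-oxygen bond. The forecaster concluded that the step should run clearly downhill.

Now, how high is the barrier? Unless something else is named, an energy here is an electronic energy at ωB97M-V/def2-TZVP on geometries from B3LYP-D3(BJ)/def2-SVP in the gas phase, and a barrier is counted from the reactant at its lowest located minimum. The calculation gives a 23.3 kcal/mol barrier in electronic energy above the reactant at its lowest located minimum at ωB97M-V/def2-TZVP//B3LYP-D3(BJ)/def2-SVP in the gas phase. On the height of the climb, the blind forecast of 18.0 kcal/mol for the barrier in electronic energy above the reactant at its lowest located minimum at ωB97M-V/def2-TZVP//B3LYP-D3(BJ)/def2-SVP in the gas phase was 5.3 kcal/mol too low.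

Is that the only number you could quote? Start from the bare electronic energy and go one kind at a time. With zero-point energy you have a 21.7 kcal/mol barrier in electronic energy with zero-point energy above the reactant at its lowest located minimum at ωB97M-V/def2-TZVP//B3LYP-D3(BJ)/def2-SVP in the gas phase. Enthalpy comes next, with a 21.4 kcal/mol barrier in enthalpy above the reactant at its lowest located minimum at ωB97M-V/def2-TZVP//B3LYP-D3(BJ)/def2-SVP in the gas phase.

What is the free energy of activation? It is the gap between the saddle point and the reactant, thermal motion included.

Here the calculation finds a 22.8 kcal/mol barrier in free energy (harmonic, 1 atm) above the reactant at its lowest located minimum at ωB97M-V/def2-TZVP//B3LYP-D3(BJ)/def2-SVP in the gas phase. Treat the low modes after Grimme and you have a 22.3 kcal/mol barrier in free energy (low modes after Grimme, 1 atm) above the reactant at its lowest located minimum at ωB97M-V/def2-TZVP//B3LYP-D3(BJ)/def2-SVP in the gas phase. The other standard state gives a 22.8 kcal/mol barrier in free energy (harmonic, 1 M) above the reactant at its lowest located minimum at ωB97M-V/def2-TZVP//B3LYP-D3(BJ)/def2-SVP in the gas phase. With the Grimme treatment it gives a 22.3 kcal/mol barrier in free energy (low modes after Grimme, 1 M) above the reactant at its lowest located minimum at ωB97M-V/def2-TZVP//B3LYP-D3(BJ)/def2-SVP in the gas phase.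

Now keep the geometries and change the method. On the geometries optimised at B3LYP-D3(BJ)/def2-SVP, the saddle point's and those of the minima on both sides, the barrier in electronic energy above the reactant at its lowest located minimum in the gas phase comes to 22.6 kcal/mol at B3LYP-D3(BJ)/def2-SVP, 22.1 kcal/mol at B3LYP/6-31G(d), 17.2 kcal/mol at B3LYP-D3(BJ)/def2-TZVP, 28.6 kcal/mol at M06-2X/6-31G(d) and 23.3 kcal/mol at ωB97M-V/def2-TZVP. How does each compare with the level of the geometry? Set against B3LYP-D3(BJ)/def2-SVP, B3LYP/6-31G(d)//B3LYP-D3(BJ)/def2-SVP moves the barrier, counted from the reactant at its lowest located minimum, by 0.5 kcal/mol, which counts as about the same, both in electronic energy in the gas phase. Next, set against B3LYP-D3(BJ)/def2-SVP, B3LYP-D3(BJ)/def2-TZVP//B3LYP-D3(BJ)/def2-SVP lowers the barrier, counted from the reactant at its lowest located minimum, by 5.4 kcal/mol, both in electronic energy in the gas phase. Then, set against B3LYP-D3(BJ)/def2-SVP, M06-2X/6-31G(d)//B3LYP-D3(BJ)/def2-SVP raises the barrier, counted from the reactant at its lowest located minimum, by 6.0 kcal/mol, both in electronic energy in the gas phase.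

And where does the step lead? The step has a reaction energy in electronic energy between the minima at the two ends of the path at ωB97M-V/def2-TZVP//B3LYP-D3(BJ)/def2-SVP in the gas phase that comes to -4.5 kcal/mol. It also has a reaction energy in electronic energy between the minima at the two ends of the path at B3LYP-D3(BJ)/def2-SVP in the gas phase that comes to 4.5 kcal/mol. The calculation adds a reaction energy in electronic energy between the separate, relaxed molecules of the two sides at ωB97M-V/def2-TZVP//B3LYP-D3(BJ)/def2-SVP in the gas phase that comes to -4.1 kcal/mol. The blind forecast of -18.0 kcal/mol for the reaction energy in electronic energy between the separate, relaxed molecules of the two sides at ωB97M-V/def2-TZVP//B3LYP-D3(BJ)/def2-SVP in the gas phase was 13.9 kcal/mol too low.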